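I need the bonds that change, and I read them off this drawing: `N#Cc1ccc([C:1]2=[C:3](Cl)[C:7](=[O:6])[C:10](=[O:8])[O:5]2)cc1>>N#Cc1ccc([C:1]([C:3](Cl)=[C:7]=[O:6])=[O:5])cc1.[C-:10]#[O+:8]`. O5-C10 breaks. C10-C7 breaks. Nothing new is drawn between atoms that were apart. The step drawn here, read from left to right, is a loss of carbon monoxide from a furan-2,3-dione to an alpha-oxoketene.

Now the ring. It has five atoms: C1, C3, C7, C10 and O5. C10 carries O8 and leaves with it as carbon monoxide. That takes C10 out of the ring from both sides. What remains is an open chain. O5-C1 rises to a double bond. C3-C1 drops to a single bond. C7-C3 rises to a double bond. C10-O8 rises to a triple bond. C1 keeps the benzene ring with its cyano group, C3 keeps the chlorine, and C7 keeps O6.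

I have one saddle point between these two ends. Yet I can quote its height in several ways. How high is it in bare electronic energy? What happens to that height as each further term comes in? Does the treatment of the low modes move it? Does the standard state? And where does the path end?

I fix the ground rules now: the level here is ωB97M-V/def2-TZVP//B3LYP-D3(BJ)/def2-SVP in the gas phase and the kind of energy electronic energy, save where another is named; a barrier is measured from the reactant at its lowest located minimum. I begin with the bare figure. The saddle point carries a barrier in electronic energy above the reactant at its lowest located minimum at ωB97M-V/def2-TZVP//B3LYP-D3(BJ)/def2-SVP in the gas phase that comes to 32.0 kcal/mol.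

On to the next term. Zero-point energy is the vibrational energy that a molecule keeps even at absolute zero. With that term in, I write down a barrier in electronic energy with zero-point energy above the reactant at its lowest located minimum at ωB97M-V/def2-TZVP//B3LYP-D3(BJ)/def2-SVP in the gas phase that comes to 29.0 kcal/mol. I move on to enthalpy. Here I get a barrier in enthalpy above the reactant at its lowest located minimum at ωB97M-V/def2-TZVP//B3LYP-D3(BJ)/def2-SVP in the gas phase that comes to 29.8 kcal/mol. Now free energy, with every mode harmonic. The calculation arrives at a barrier in free energy (harmonic, 1 atm) above the reactant at its lowest located minimum at ωB97M-V/def2-TZVP//B3LYP-D3(BJ)/def2-SVP in the gas phase that comes to 27.7 kcal/mol. I switch the treatment of the low modes. Now I note a barrier in free energy (low modes after Grimme, 1 atm) above the reactant at its lowest located minimum at ωB97M-V/def2-TZVP//B3LYP-D3(BJ)/def2-SVP in the gas phase that comes to 28.1 kcal/mol.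

The standard state is the remaining switch. With harmonic modes, I write down a barrier in free energy (harmonic, 1 M) above the reactant at its lowest located minimum at ωB97M-V/def2-TZVP//B3LYP-D3(BJ)/def2-SVP in the gas phase that comes to 27.7 kcal/mol. With the low modes after Grimme, I write down a barrier in free energy (low modes after Grimme, 1 M) above the reactant at its lowest located minimum at ωB97M-V/def2-TZVP//B3LYP-D3(BJ)/def2-SVP in the gas phase that comes to 28.1 kcal/mol.

That is every kind of energy I have for the saddle point. I turn to where the step leads. The step shows a reaction energy of 17.4 kcal/mol in electronic energy between the minima at the two ends of the path at ωB97M-V/def2-TZVP//B3LYP-D3(BJ)/def2-SVP in the gas phase. The same step shows a reaction energy of 25.1 kcal/mol in electronic energy between the minima at the two ends of the path at B3LYP-D3(BJ)/def2-SVP in the gas phase.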